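`CC(C)(C)[C:3](=[O:7])[CH2:5][OH:6]`

Note to self, starting at the groups: a tert-butyl group sits on the carbonyl carbon C3, and the neighbouring carbon C5 carries the hydroxyl group, O6 with H6. The step as drawn is `CC(C)(C)[C:3](=[O:7])[CH2:5][OH:6]>>CC(C)(C)[CH:3]([OH:7])[CH:5]=[O:6]`. The steps classed with this one are steps that start from one molecule, taken from two public data sets and computed anew; they share one pattern of bonds with it: a carbon-hydrogen bond forms, a hydrogen-oxygen bond forms, a carbon-hydrogen bond breaks, a hydrogen-oxygen bond breaks, a carbon-oxygen single bond becomes a double bond and a carbon-oxygen double bond becomes a single bond. Membership goes by the changing bonds and by which of them share an atom, not by what else the molecule bears; the largest member has 10 non-hydrogen atoms.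

Now this molecule. The reactant is a hydroxy ketone: C3 is double-bonded to O7 and single-bonded to C5 and to the quaternary carbon of the tert-butyl group. C5 is a methylene carbon, holding H5, one further hydrogen and O6. The four heavy reacting atoms lie in one chain: O7, C3, C5, O6. C5-H5 breaks and C3-H5 forms. O6-H6 breaks and O7-H6 forms. C3-O7 drops to a single bond, and C5-O6 rises to a double bond. At the saddle point the reacting atoms C3, O7, H6, O6, C5 and H5 form a ring of six atoms. The product is the isomeric hydroxy aldehyde: C3 now bears the former H5 and a hydroxyl group, O7 with the former H6, and C5 is now an aldehyde carbon with its double bond to O6.

Measured from the minimum at the reactant end of the path, the two barriers share one level, B3LYP-D3(BJ)/def2-SVP, which also gave geometries and harmonic frequencies; the gas counts as ideal, 1 atm, 298.15 K; in this class one molecule passes through the saddle point. From electronic to Gibbs free energy a barrier adds three changes: zero-point energy, thermal enthalpy, and entropy times minus the temperature. -2.8 kcal/mol: that is the correction of this step, whose barrier is 41.8 kcal/mol in electronic energy and 39.0 kcal/mol in free energy. Four in five of 76 counted steps of the class show a correction from -4.3 kcal/mol to -2.5 kcal/mol, median -3.2 kcal/mol; this step's correction lies inside that range. For a further step of the class: its electronic barrier less 3.2 kcal/mol, margin 1.1 kcal/mol: enough in at least four of five counted steps. What the median correction gives here, 38.6 kcal/mol, misses the computed 39.0 kcal/mol by 0.4 kcal/mol: inside the margin.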